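Read from the drawing, `C=C/[CH:6]=[N+:9](/C)[CH2-:8].C[C:3]#[C:7]Br>>C=C[C@@H:6]1[N:9](C)[CH2:8][C:7](Br)=[C:3]1C` carries a vinyl group on C6, a methyl group on N9, a methyl group on C3 and a bromine atom on C7. As drawn, from left to right, this step is a 1,3-dipolar cycloaddition of an azomethine ylide to an alkyne. The left side holds two molecules. In `C=C/[CH:6]=[N+:9](\[CH2-:8])C` the chain runs from the vinyl group through C6 to N9 and on to C8; C6 and N9 share a double bond, N9 bears the formal positive charge, and C8, a methylene end, bears the formal negative charge. In `C[C:3]#[C:7]Br` the triple bond joins C3 and C7. The right side holds one molecule, `C=C[C@H:6]1[C:3](C)=[C:7](Br)[CH2:8][N:9]1C`, with a ring of five atoms: N9, C6, C3, C7 and C8. Two bonds form, C6-C3 and C8-C7. No bond is lost between any pair of atoms. C6-N9 drops to a single bond. C3-C7, a triple bond on the left, is the ring's double bond on the right, with the methyl group and the bromine atom on its two carbons. N9 and C8 carry no formal charge in this molecule. The neighbours of C6 on the right are a hydrogen atom, the vinyl group, N9 and C3, four different groups, and the drawing fixes its configuration. A reaction energy is the difference between the separate, relaxed molecules of the two sides; the two levels differ in how the energy is computed, not in the structures: the geometries are those of B3LYP-D3(BJ)/def2-SVP; the energies are electronic, in the gas phase. This step's reaction energy reads -83.4 kcal/mol at B3LYP-D3(BJ)/def2-SVP and -89.1 kcal/mol at ωB97M-V/def2-TZVP: a shift of -5.7 kcal/mol. Within the class, over 482 counted steps, the same change of level shifts the reaction energy by -3.8 kcal/mol in the median, by -5.5 kcal/mol to -1.4 kcal/mol in eight of ten; among those counted, this step lies under that span. Given a further step of the class, the class's rule gives that step's reaction energy at ωB97M-V/def2-TZVP as the one at B3LYP-D3(BJ)/def2-SVP less 3.8 kcal/mol, with a margin of 2.4 kcal/mol (how far that span reaches from its median); what the margin covers is the shift's spread among the counted steps, not the error of either level. This step by the rule: -83.4 kcal/mol less 3.8 kcal/mol comes to -87.2 kcal/mol; the value computed at ωB97M-V/def2-TZVP is -89.1 kcal/mol, a gap of 1.9 kcal/mol, inside the margin; since the margin is the span's longer side, a step beyond the end nearer the median can still lie inside it.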